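`CCC(=O)[C:7]([S:3][CH2:6][CH:9]=[CH2:4])=[CH2:5]`

The reactant is built around C7, which carries three groups: S3, the methylene end C5 joined to it by a double bond, and a carbonyl group bearing an ethyl group. S3 also holds an allyl chain, with C6 on sulfur, then C9, then the terminal C4, which is doubly bonded to C9. The step as drawn is `CCC(=O)[C:7]([S:3][CH2:6][CH:9]=[CH2:4])=[CH2:5]>>CCC(=O)[C:7](=[S:3])[CH2:5][CH2:4][CH:9]=[CH2:6]`. As drawn, from left to right, this step is a Claisen-type [3,3]-sigmatropic rearrangement of an allyl vinyl or allyl aryl ether, sulfide or amine. The new bond C5-C4 forms and S3-C6 breaks. C7-S3 and C6-C9 each rise to a double bond, while C5-C7 and C9-C4 each drop to a single bond. In the calculation, the reacting atoms at the saddle point form a ring of six atoms in a boat shape.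

How high is this saddle point? And how does the number change with the kind of energy and with the starting point of the count? Barriers are counted from the reactant at its lowest located minimum; unless something else is named they are given in electronic energy, in the gas phase, at ωB97M-V/def2-TZVP//B3LYP-D3(BJ)/def2-SVP. On this footing, the calculation gives a barrier of 30.2 kcal/mol in electronic energy above the reactant at its lowest located minimum at ωB97M-V/def2-TZVP//B3LYP-D3(BJ)/def2-SVP in the gas phase. Next on the ladder comes a barrier of 29.7 kcal/mol in electronic energy with zero-point energy above the reactant at its lowest located minimum at ωB97M-V/def2-TZVP//B3LYP-D3(BJ)/def2-SVP in the gas phase. The step after that brings a barrier of 29.3 kcal/mol in enthalpy above the reactant at its lowest located minimum at ωB97M-V/def2-TZVP//B3LYP-D3(BJ)/def2-SVP in the gas phase. The harmonic treatment then yields a barrier of 29.9 kcal/mol in free energy (harmonic, 1 atm) above the reactant at its lowest located minimum at ωB97M-V/def2-TZVP//B3LYP-D3(BJ)/def2-SVP in the gas phase.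

The treatment of low modes after Grimme gives each vibration an entropy between that of a harmonic oscillator and that of a free rotor, closer to the rotor the softer the vibration, while zero-point energy and enthalpy stay harmonic. With this treatment, the saddle point stands at a barrier of 30.0 kcal/mol in free energy (low modes after Grimme, 1 atm) above the reactant at its lowest located minimum at ωB97M-V/def2-TZVP//B3LYP-D3(BJ)/def2-SVP in the gas phase.

The standard state comes next. The two treatments then give a barrier of 29.9 kcal/mol in free energy (harmonic, 1 M) above the reactant at its lowest located minimum at ωB97M-V/def2-TZVP//B3LYP-D3(BJ)/def2-SVP in the gas phase and a barrier of 30.0 kcal/mol in free energy (low modes after Grimme, 1 M) above the reactant at its lowest located minimum at ωB97M-V/def2-TZVP//B3LYP-D3(BJ)/def2-SVP in the gas phase. Going from electronic energy to free energy (low modes after Grimme, 1 M) at B3LYP-D3(BJ)/def2-SVP in the gas phase moves the barrier, counted from the reactant at its lowest located minimum, by 0.2 kcal/mol, which counts as about the same.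

From where is the barrier counted? The path itself starts from a minimum of its own, and from there the same saddle point has a barrier of 28.8 kcal/mol in electronic energy above the minimum at the reactant end of the path at ωB97M-V/def2-TZVP//B3LYP-D3(BJ)/def2-SVP in the gas phase.

The step has a reaction energy in electronic energy between the minima at the two ends of the path at B3LYP-D3(BJ)/def2-SVP in the gas phase that comes to -4.1 kcal/mol. It also has a reaction energy in electronic energy between the minima at the two ends of the path at ωB97M-V/def2-TZVP//B3LYP-D3(BJ)/def2-SVP in the gas phase that comes to -2.1 kcal/mol.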